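Looking at `[H]/N=[CH:5]/[CH2:1][CH:2](O)[CH:7]=O` beside `O[CH:2]=[CH2:1]` and `[H]/N=[CH:5]/[CH:7]=O`, the forecaster thought at once of a four-centre exchange of single bonds. Let us put the bookkeeping on the board ourselves. In the reactant C5 is the imine carbon, bonded to the methylene carbon C1. C1 is bonded to C2, which bears the hydroxyl group, and C2 is bonded to the aldehyde carbon C7. Between reactant and products, C1-C5 breaks, C2-C7 breaks, and C7-C5 forms. C2-C1 rises to a double bond in the enol. The four reacting carbons make a ring of four atoms at the saddle point, and one molecule becomes two.

Now the forecaster's reasoning. The forecaster counted four electrons spread over four carbon centres in a closed ring. It reasoned that such a count could not be delocalised favourably in a cyclic arrangement, so the barrier should be very high. The forecaster thought that the imine on C5 and the carbonyl on C7 would steady whatever radical or charge character builds up on those carbons. It reasoned that the hydroxyl group on C2 would help the developing double bond, and that this help would take only a limited amount off the barrier. The forecaster pictured C5 poised between C1 and C7, with the bond from C2 to C7 stretched a long distance. It expected the new bond from C7 to C5 to be long as well. From these stretched distances the forecaster concluded that the transition state would be central.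

We turn to the calculation, and we say whose numbers are whose.

The RGD1 data set reports no path followed from this saddle point at a DFT level; it assigned the saddle point to this reaction with a trained classifier. The saddle point and the energies are the set's: electronic energies at B3LYP-D3/TZVP in the gas phase, each side as the set optimised it, each molecule on its own. Ours, at B3LYP-D3(BJ)/def2-SVP on the set's geometries, are the bond orders (Wiberg, IAO basis) and the IAO charges.

We begin with the geometry of the four-membered ring. The saddle point shows 1.82 Å for C7-C5 and 1.72 Å for C2-C7 and 2.13 Å for C1-C5 at the transition state. Of the two breaking bonds we can say this: C1-C5 at the transition state, 2.13 Å, is longer than C2-C7, 1.72 Å. The bond orders ask the same question in another currency, and the calculation gives C7-C5 with a bond order of 0.55 at the transition state, beside C2-C7 with a bond order of 0.62 and C1-C5 with a bond order of 0.31. The bond that becomes the enol double bond appears as C2-C1 with a bond order of 1.18. Turned into shares of change: C7-C5 has made 56% of its change in bond order, and C2-C7 has made 34% of its change in bond order. For the other breaking bond, C1-C5 has made 70% of its change in bond order. Over the ring, on average the three forming and breaking bonds stand at 53% of their change in bond order, and the calculation gives a synchronicity of 0.82 at the transition state.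

How high does all this sit? The calculation gives a barrier above the reactant that comes to 88.8 kcal/mol. For the two products it gives a 26.3 kcal/mol reaction energy. For the way back there is a reverse barrier of 62.5 kcal/mol above the separate products.

Now item by item. On the forming bond: the blind forecast of 2.20 Å for C7-C5 at the transition state came out 0.38 Å too long. On the bond between C2 and C7: the forecast of 2.15 Å for C2-C7 came out 0.43 Å too long. On the position of the saddle point: the blind forecast that the transition state would be central holds: the transition state is central. On the energy: the blind forecast of 65.0 kcal/mol for the barrier came out 23.8 kcal/mol too low.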